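`c1ccc([CH:1]=[N+:7]=[N-:5])cc1.CS[C:9]#[C:4]C`

C1 of the diazo unit carries one hydrogen and the group that varies: phenyl in `[N-]=[N+]=Cc1ccccc1`, dimethylcarbamoyl in `CN(C)C(=O)C=[N+]=[N-]`. The partner in both reactions is `C[C:4]#[C:9]SC`, with a methylthio group on C9 and a methyl group on C4. The labelled reaction of the phenyl member is `c1ccc([CH:1]=[N+:7]=[N-:5])cc1.CS[C:9]#[C:4]C>>CS[C:9]1=[C:4](C)[C@H:1](c2ccccc2)[N:7]=[N:5]1`. Two bonds form, C1-C4 and N5-C9, and a five-membered ring closes. The varied group sits directly on C1, an atom that gains a bond.

What should this change do to the barrier? The forecaster reasoned that the dimethylcarbamoyl group would pull density out of the diazo carbon and make the dipole a poorer donor toward the alkyne. The forecaster argued that conjugation of this group with the diazo unit would steady the reactant and be partly lost on the way to the transition state. The phenyl group should act as a mild donor and raise the donor orbital of the diazo carbon. The forecaster judged the conjugation of phenyl in the reactant to be weaker than that of a carbonyl. The forecaster concluded that both effects should give the phenyl member the lower barrier. The forecaster guessed a figure for the gap between the two barriers.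

The level is ωB97M-V/def2-TZVP//B3LYP-D3(BJ)/def2-SVP in the gas phase, the energies are given in electronic energy and a barrier is counted from the separated molecules, unless something else is named. The blind forecast that the phenyl member would have the lower barrier holds: the barrier in electronic energy above the separated molecules at ωB97M-V/def2-TZVP//B3LYP-D3(BJ)/def2-SVP in the gas phase for the dimethylcarbamoyl member, 19.5 kcal/mol, is higher than that for the phenyl member, 15.7 kcal/mol. On the size of the gap, the blind forecast of 4.0 kcal/mol for the gap by which the phenyl member would lie below the other, both barriers taken in electronic energy above the separated molecules at ωB97M-V/def2-TZVP//B3LYP-D3(BJ)/def2-SVP in the gas phase, came out 0.2 kcal/mol too large, which counts as a hit.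

How does the change on C1 appear in the energies? Going from the phenyl group to the dimethylcarbamoyl group, the barrier in electronic energy above the separated molecules at ωB97M-V/def2-TZVP//B3LYP-D3(BJ)/def2-SVP in the gas phase of the dimethylcarbamoyl member lies 3.8 kcal/mol above that of the phenyl member.

Where on the path does each member reach its saddle point? Here the transition state is early in both members.

What do the reacting atoms look like there? The group stands on C1. The next bond to ask about is C1-C4, the one that C1 itself forms. C1-C4 at the transition state of the dimethylcarbamoyl member, 2.18 Å, is shorter than that bond at the transition state of the phenyl member, 2.23 Å. At the other end of the ring stands N5-C9, and there N5-C9 at the transition state of the dimethylcarbamoyl member, 2.37 Å, is longer than that bond at the transition state of the phenyl member, 2.32 Å.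

And the charges? By bond order is meant the Wiberg bond order in the IAO basis, by charge the IAO charge, at B3LYP-D3(BJ)/def2-SVP. On C1 itself, the charge on C1 at the transition state of the dimethylcarbamoyl member, -0.18 e, is more negative than that at the transition state of the phenyl member, -0.12 e. For the other reacting atoms, the two members are about the same in the charge on N5, the charge on C4 and the charge on C9, all at the transition state.

Where does the step end? It ends in the ring drawn above, and the reaction energy in electronic energy between the separate, relaxed molecules of the two sides at ωB97M-V/def2-TZVP//B3LYP-D3(BJ)/def2-SVP in the gas phase for the phenyl member, -53.2 kcal/mol, is lower than that for the dimethylcarbamoyl member, -50.7 kcal/mol.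

The geometries come from a second method, and there the barrier in electronic energy above the separated molecules at B3LYP-D3(BJ)/def2-SVP in the gas phase for the dimethylcarbamoyl member, 14.8 kcal/mol, is higher than that for the phenyl member, 12.5 kcal/mol.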